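`O=c1o[cH:6][cH:3][cH:7][c:9]1Cl.CN(C)C(=O)[C:8]#[CH:5]`

Two bonds have to be made, C9-C5 and C6-C8, and no bond is cut through in this reaction: `O=c1o[cH:6][cH:3][cH:7][c:9]1Cl.CN(C)C(=O)[C:8]#[CH:5]>>CN(C)C(=O)[C:8]1=[CH:5][C@:9]2(Cl)C(=O)O[C@H:6]1[CH:3]=[CH:7]2`. As drawn, from left to right, this step is a Diels-Alder reaction of a 2-pyrone with an alkyne. The left-hand molecule, `O=c1o[cH:6][cH:3][cH:7][c:9]1Cl`, is a six-membered ring holding one oxygen, with a carbonyl carbon beside that oxygen and a chlorine on C9, the ring carbon next to the carbonyl carbon. C6 is the ring carbon on the other side of the oxygen, and it carries a hydrogen. Its partner, `[CH:5]#[C:8]C(=O)N(C)C`, is a terminal alkyne: C5 carries a hydrogen, and C8 carries the dimethylamide group through that group's carbonyl carbon. On the right stands one molecule, `CN(C)C(=O)[C:8]1=[CH:5][C@@:9]2(Cl)[CH:7]=[CH:3][C@@H:6]1OC2=O`. The alkyne end C5 joins C9, the carbon with the chlorine, and C8, the carbon with the amide, joins C6, the carbon beside the ring oxygen. C5-C8, a triple bond on the left, is a double bond on the right. Inside the pyrone ring, C3-C6 drops to a single bond, C9-C7 drops to a single bond, and C7-C3 rises to a double bond. C9 and C6 are now the two bridgehead carbons of a bicycle, joined by three bridges of two atoms each: C5 and C8, C7 and C3, and the carbonyl carbon with the ring oxygen. Both bridgeheads are drawn as stereocentres. Both reaction energies are taken between the separate, relaxed molecules of the two sides, the reactant side's energy being taken off the product side's; energies, geometries and harmonic frequencies alike come from B3LYP-D3(BJ)/def2-SVP, gas phase; throughout this class two molecules become one. In electronic energy the reaction energy is -38.4 kcal/mol, with zero-point energy -34.5 kcal/mol: this step's correction comes to +3.9 kcal/mol. The correction is a change in zero-point energy, the energy that every vibration keeps even at absolute zero: two molecules end as one, so free motion has turned into further vibrations, and the product side holds more zero-point energy. Over all 22,029 computed steps in which two molecules become one, whatever their class, none larger than 28 non-hydrogen atoms, the corrections centre on a median of +4.5 kcal/mol, with four in five between +3.4 kcal/mol and +5.6 kcal/mol; for a step whose class is not counted, that gives: electronic reaction energy plus 4.5 kcal/mol, margin 1.1 kcal/mol. That count is mostly of cycloadditions, though, and a whole class of any kind can lie outside its margin. Set apart as this class, 389 counted steps show a median correction of +4.1 kcal/mol, with +3.7 kcal/mol to +4.6 kcal/mol for four in five; the step told here stands inside that range. The finer rule puts the reaction energy with zero-point energy of a further step of the class at its electronic reaction energy plus 4.1 kcal/mol, margin 0.5 kcal/mol (how far that range reaches from its median); the margins told here describe the correction's spread, not the reaction energy's accuracy. On this step the coarser rule gives -33.9 kcal/mol against -34.5 kcal/mol computed: 0.6 kcal/mol apart, inside the coarser rule's margin of 1.1 kcal/mol. The class's rule on this step: -38.4 kcal/mol plus 4.1 kcal/mol gives -34.3 kcal/mol, 0.2 kcal/mol from the computed -34.5 kcal/mol, inside the class's margin of 0.5 kcal/mol; the nearer estimate is the class's.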